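`CC(=O)[N-:6][N+:5](C)=[CH2:1].C1CC1[C:3]#[CH:7]>>CC(=O)[N:6]1[N:5](C)[CH2:1][C:3](C2CC2)=[CH:7]1`

`CC(=O)[N-:6][N+:5](C)=[CH2:1].C[C:3]#[CH:7]>>CC(=O)[N:6]1[N:5](C)[CH2:1][C:3](C)=[CH:7]1`

Each of the two reactions drawn here, read from left to right, is a 1,3-dipolar cycloaddition of an azomethine imine to an alkyne.

One thing differs between the two drawings: the group on C3 of the alkyne, a cyclopropyl ring in the cyclopropyl member and a methyl group in the methyl member. The other partner is the same molecule in both. It's the azomethine imine: a methylene carbon, C1, double-bonded to N5, which has a formal plus charge and its own methyl group. N5 is also bonded to N6, which has the formal minus charge and an acetyl group. In the alkyne, C3 is triple-bonded to the terminal carbon C7, which has the hydrogen. Both reactions work the same way: two bonds form, C1-C3 and N6-C7, and nothing is drawn as breaking. C1-N5 drops to a single bond, and C3-C7 is drawn as a double bond in the product. The varied group sits directly on C3, one of the atoms that takes a new bond. Each product is a neutral five-membered ring of N6, N5, C1, C3 and C7, with acetyl on N6, methyl on N5, and the varied group still on C3.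

All barriers here are electronic energies in the gas phase; a gap is called only where it is larger than 1.0 kcal/mol; a barrier means, for both members, the height above the separated molecules; the geometries come from B3LYP-D3(BJ)/def2-SVP for both levels.

At M06-2X/def2-TZVP the calculation gives 14.9 kcal/mol for the cyclopropyl member and 13.3 kcal/mol for the methyl member; the gap is 1.6 kcal/mol, and the lower barrier is the methyl member's.

At ωB97M-V/def2-TZVP the barrier is 14.1 kcal/mol for the cyclopropyl member and 12.6 kcal/mol for the methyl member, a gap of 1.5 kcal/mol with the methyl member as the lower.

From M06-2X/def2-TZVP to ωB97M-V/def2-TZVP the cyclopropyl member's barrier moves by -0.8 kcal/mol and the methyl member's by -0.7 kcal/mol; with its sign, as the methyl member's barrier less the cyclopropyl member's, the gap reads -1.6 kcal/mol and then -1.5 kcal/mol: a move of 0.1 kcal/mol.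

Taking the counted pairs of the class together, 79 pairs of 92 reactions, 0.9 kcal/mol is the median size of a barrier's move and 0.2 kcal/mol that of a gap's; eight of ten gaps move by 0.3 kcal/mol or less; of the 59 pairs whose gap is called at M06-2X/def2-TZVP, the order is kept at ωB97M-V/def2-TZVP by 59, turned round by none and too close to call for none; this pair is one of those counted.

As for a further pair of this class, the gap at ωB97M-V/def2-TZVP is estimated as the gap at M06-2X/def2-TZVP, plus or minus 0.3 kcal/mol in eight cases of ten; a single barrier is another matter: its median move, 0.9 kcal/mol, is at least twice the gap's, 0.2 kcal/mol; the 0.3 kcal/mol comes from the spread of the gaps' moves and holds nothing of the error of either level.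

Worked on this pair: a move of 0.1 kcal/mol, within the 0.3 kcal/mol that eight of ten keep; the pair's order holds: the methyl member has the lower barrier at M06-2X/def2-TZVP and at ωB97M-V/def2-TZVP.

How often such an estimate holds was counted on some computed cases of the class; for further cases it may hold less often.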